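Take a look at the step on the board today, and keep the structures in front of you: `COC(=O)[c:6]1[n:2][cH:11][cH:9][n:3][n:1]1.C[C:8](C)=[CH2:4]>>COC(=O)[C@:6]12[N:2]=[CH:11][C@H:9]([N:3]=[N:1]1)[CH2:4][C:8]2(C)C`. The forecaster thought that the ring on the left, with its three nitrogens and its ester group, would be electron-poor and would react across C6 and C9. The forecaster reasoned that the two methyl groups would make the alkene electron-rich.

The step drawn here, read from left to right, is a Diels-Alder reaction of an azine with an alkene. Partner A is `COC(=O)[c:6]1[n:2][cH:11][cH:9][n:3][n:1]1`, which bears N1, N2, N3, C6, C9 and C11, and partner B is `[CH2:4]=[C:8](C)C`, which bears C4 and C8.

Read the drawing with me before anything else. Partner A is a six-membered ring with three nitrogens and an ester group on C6. Partner B carries two methyl groups on C8 and has a methylene end at C4. Two bonds form, C6-C8 and C9-C4. In the ring, N1-N3 and N2-C11 rise to double bonds, while C6-N1, C6-N2, N3-C9 and C11-C9 drop to single bonds. C8-C4 drops to a single bond as well.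

So which carbon of partner B should meet which end of the ring? The forecaster argued, mistakenly, that the ester would make C6 the electrophilic end, whereas such an acceptor activates the far end of the diene unit, here C9. It reasoned that the methyl groups would make C4 the nucleophilic end. From its premise about the ester, the forecaster judged that joining C4 to C9 and C8 to C6 would be the electronically less favoured pairing. The forecaster reasoned that C6-C8 would stay long because of the ester on C6 and the two methyl groups on C8. The contact between C9 and C4 should be the shorter one, with a methylene end meeting a ring carbon that bears only hydrogen.

And how high should the climb be? The forecaster argued that a simple alkene would be a sluggish partner for such a ring. It reasoned that the methyl groups would help electronically and would hinder the approach, and that the pairing it took to be mismatched would add to the cost.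

What about the transition state as a whole? The forecaster reasoned that one forming bond would be advanced and the other little begun, and that the overall progress would therefore be central.

Now you can turn to the calculation, starting with the geometry. The optimised saddle point has a single imaginary frequency of 501i cm-1 and C6-C8 at 2.41 Å at the transition state. The forecast of 2.60 Å for C6-C8 is 0.19 Å longer than the calculated value. On the other side of the ring you find C9-C4 at 1.99 Å. The forecast of 2.20 Å for C9-C4 is 0.21 Å longer than the calculated value. For comparison, the path ends with C6-C8 at 1.60 Å at the product end of the path and C9-C4 at 1.55 Å.

Lengths are one measure, and bond orders are another. By bond order is meant the Wiberg bond order in the IAO basis, by charge the IAO charge, at B3LYP-D3(BJ)/def2-SVP. For the two forming bonds the saddle point has C6-C8 with a bond order of 0.26 at the transition state and C9-C4 with a bond order of 0.49. How far have they come? C6-C8 stands at 29% of its change in bond order, and C9-C4 stands at 51% of its change in bond order. On average the two forming bonds stand at 40% of their change in bond order. The blind forecast that the transition state would be central holds: the transition state is central. The path has a single stage.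

What does the motion across the saddle look like? Of the stretching of the two forming bonds in the imaginary mode, C6-C8 makes up 23%, and of the stretching of the two forming bonds in the imaginary mode, C9-C4 makes up 77%.

Go round the ring next, and you read N1-N3 with a bond order of 1.63 at the transition state and N2-C11 with a bond order of 1.62. The four ring bonds bound for single order come next, with C6-N1 with a bond order of 1.23, C6-N2 with a bond order of 1.25 and N3-C9 with a bond order of 1.19 in one list, and C11-C9 with a bond order of 1.17 beside them. In partner B you have C8-C4 with a bond order of 1.42.

Which way do the electrons go? Start with the orbitals: the gap from the HOMO of partner B to the LUMO of partner A at B3LYP-D3(BJ)/def2-SVP, 4.2 eV, is smaller than the gap from the HOMO of partner A to the LUMO of partner B at B3LYP-D3(BJ)/def2-SVP, 7.2 eV. At the saddle point itself, partner A has taken up 0.19 e of charge at the transition state, and partner B has given up 0.19 e of charge at the transition state.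

What does it cost to reach this shape? Unless something else is named, barriers are counted from the separated molecules and given in electronic energy, in the gas phase, at M06-2X/def2-TZVP//B3LYP-D3(BJ)/def2-SVP. The electronic distortion energy of partner A at B3LYP-D3(BJ)/def2-SVP in the gas phase, 23.1 kcal/mol, is larger than that of partner B, 13.9 kcal/mol. Against that cost stands an electronic interaction energy of -24.6 kcal/mol between the two distorted partners at the transition state at B3LYP-D3(BJ)/def2-SVP in the gas phase. Over the whole step, the calculation arrives at a reaction energy of -15.7 kcal/mol in electronic energy between the separate, relaxed molecules of the two sides at M06-2X/def2-TZVP//B3LYP-D3(BJ)/def2-SVP in the gas phase.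

And how high is the barrier itself? Keeping the structures of the saddle point and of the minima on both sides as B3LYP-D3(BJ)/def2-SVP gave them, the barrier in electronic energy above the separated molecules in the gas phase is 12.3 kcal/mol at B3LYP-D3(BJ)/def2-SVP, 9.2 kcal/mol at PBE0-D3(BJ)/def2-SVP, 15.4 kcal/mol at ωB97X-D/def2-SVP, 20.1 kcal/mol at ωB97X-D/def2-TZVP and 17.4 kcal/mol at M06-2X/def2-TZVP. The blind forecast of 25.0 kcal/mol for the barrier in electronic energy above the separated molecules at M06-2X/def2-TZVP//B3LYP-D3(BJ)/def2-SVP in the gas phase lies 7.6 kcal/mol over the calculated value.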